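The bonds to make in `O=C(C(F)(F)F)[C:3]#[N+:8][S-:4].C[C:7](c1c(F)c(F)c(F)c(F)c1F)=[O:6]>>C[C@@:7]1(c2c(F)c(F)c(F)c(F)c2F)[C:3](C(=O)C(F)(F)F)=[N:8][S:4][O:6]1` are C3-C7 and S4-O6. As drawn, from left to right, this step is a 1,3-dipolar cycloaddition of a nitrile sulfide to a carbonyl group. This way round is one of two ways in which these two partners could add; calculation alone does not settle which way such partners take in an experiment.

The nitrile sulfide `O=C([C:3]#[N+:8][S-:4])C(F)(F)F` has a chain of three atoms at its working end: C3, N8 and S4. C3 is joined to N8 by a triple bond, and N8 is joined to S4 by a single bond. As drawn, N8 carries a formal positive charge and S4 a formal negative charge, and S4 has N8 as its one neighbour. The other substituent on C3 is a trifluoroacetyl group, attached through its carbonyl carbon, which in turn carries the trifluoromethyl group.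

The other molecule, `C[C:7](=[O:6])c1c(F)c(F)c(F)c(F)c1F`, is a ketone. Its carbonyl carbon C7 bears a methyl group and a pentafluorophenyl ring, and the carbonyl oxygen O6 is double-bonded to C7. That ring has a fluorine on each of its five carbons other than the one attached to C7.

C3, a carbon, bonds to the carbonyl carbon C7, and S4, the sulfur, bonds to the carbonyl oxygen O6. C3-N8 drops to a double bond, and C7-O6 drops to a single bond.

New in the product `C[C@:7]1(c2c(F)c(F)c(F)c(F)c2F)[O:6][S:4][N:8]=[C:3]1C(=O)C(F)(F)F` is a five-membered ring of C3, N8, S4, O6 and C7, and the formal charges on N8 and S4 are gone. C7 now bears four different groups, the methyl group, the pentafluorophenyl ring, O6 and C3, which makes it a stereocentre. S4 now links N8 and O6.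

Electronic energies in the gas phase, barriers from the separated molecules; both levels on geometries from B3LYP-D3(BJ)/def2-SVP. Between M06-2X/def2-TZVP and ωB97M-V/def2-TZVP this step's barrier moves by -3.0 kcal/mol: from 17.6 kcal/mol to 14.6 kcal/mol. In its class 52 steps are computed alike, median move -1.9 kcal/mol; between -2.4 kcal/mol and -1.4 kcal/mol fall eight of ten moves: this step lies under the lower end of that span. The barrier at ωB97M-V/def2-TZVP of a next step computed alike is estimated by its barrier at M06-2X/def2-TZVP with the class's median added, give or take 0.5 kcal/mol: among the steps counted the allowance covered eight of ten or more. By themselves this step's two barriers differ by 3.0 kcal/mol; the median puts the sum at 15.7 kcal/mol, a distance of 1.1 kcal/mol: outside the allowance. This step is not among the 52 steps counted.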